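Let us write the step on the board as drawn, `CC(=O)/[CH:2]=[N+:1](/C)[O-:4].CC(C)C[C:6]#[CH:8]>>CC(=O)[C@H:2]1[N:1](C)[O:4][CH:8]=[C:6]1CC(C)C`, and read the groups off it. On the left-hand partner, C2 carries one hydrogen and an acetyl group, and a double bond joins C2 to N1. N1 carries a methyl group and O4, with a formal plus charge on N1 and a formal minus charge on O4. The carbonyl group of the acetyl therefore sits directly on one of the reacting atoms. On the right-hand partner, a triple bond joins C6 and C8. C6 carries an isobutyl group, with its methylene end attached to C6, and C8 is the terminal carbon with its one hydrogen.

As drawn, from left to right, this step is a 1,3-dipolar cycloaddition of a nitrone to an alkyne.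

On the right of the arrow stands a five-membered ring. Walking round it, we meet C2, N1, O4, C8 and C6, and C6 is joined back to C2. Two bonds form, C2-C6 and O4-C8. C2-N1 drops to a single bond. C6-C8 is drawn triple in the reactant and double in the ring. The acetyl group stays on C2, the methyl group on N1 and the isobutyl group on C6. We take the open questions as the path brings them up.

Two conventions come next. For the bonds, charges are IAO charges and bond orders are Wiberg bond orders in the IAO basis. For the energies, unless the sentence names something else, read every energy as electronic energy at B3LYP-D3(BJ)/def2-SVP in the gas phase and every barrier as measured from the complex of the two partners.

Our eyes go to the gap between C2 and C6 and to the gap between O4 and C8. The point at 25% of the stretch of the path in which the bonds change has an electronic energy at B3LYP-D3(BJ)/def2-SVP in the gas phase of 14.2 kcal/mol above the complex of the two partners, with 2.45 Å for C2-C6 (bond order 0.14), 2.21 Å for O4-C8 (0.18).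

Where along this stretch does the transition state lie? 43% of the stretch of the path in which the bonds change lies before the transition state. And how far have the two new bonds come there? The two forming bonds have made 33% of their change in bond order at the transition state, on average: by that measure (under 40% early, over 60% late) it is early; where it lies on the way, in per cent of the stretch, is another measure. The climb to that saddle point comes out as a 17.4 kcal/mol barrier in electronic energy above the complex of the two partners at B3LYP-D3(BJ)/def2-SVP in the gas phase, next to a 19.5 kcal/mol barrier in electronic energy above the complex of the two partners at ωB97M-V/def2-TZVP//B3LYP-D3(BJ)/def2-SVP in the gas phase.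

Which of the two new bonds has come further at that saddle point? At the transition state, O4-C8 and C2-C6 are about equally far along. And over the whole path, do C2-C6 and O4-C8 change in concert or in sequence? Along the path O4-C8 and C2-C6 change together. The path runs in one stage.

Then we look again at C2-C6 and O4-C8. The point at 77% of the stretch of the path in which the bonds change has an electronic energy at B3LYP-D3(BJ)/def2-SVP in the gas phase of 2.8 kcal/mol below the complex of the two partners, with 1.85 Å for C2-C6 (bond order 0.74), 1.64 Å for O4-C8 (0.82). The point at 77% of that stretch is not the path's end: its energy stands 33.8 kcal/mol above the minimum at the product end of the path. The calculation gives a reaction energy that comes to -36.6 kcal/mol in electronic energy between the minima at the two ends of the path at B3LYP-D3(BJ)/def2-SVP in the gas phase.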